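What happens when this nitrone meets this alkyne, and what barrier belongs to the step under two kinds of calculation?

Let us begin with the drawing: `CC[N+:5](=[CH2:2])[O-:9].C[C:7]#[CH:3]>>CC[N:5]1[CH2:2][C:7](C)=[CH:3][O:9]1`. As drawn, from left to right, this step is a 1,3-dipolar cycloaddition of a nitrone to an alkyne.

Look at what sits on the reacting atoms. In the nitrone, `[CH2:2]=[N+:5]([O-:9])CC`, the nitrogen N5 carries an ethyl group and a formal positive charge. N5 is joined by a double bond to C2, a methylene end with two hydrogens and no substituent, and by a single bond to O9, which carries a formal negative charge. In the alkyne, `[CH:3]#[C:7]C`, the two ends of the triple bond C7-C3 differ: C7 bears a methyl group, while C3 is the terminal carbon with its one hydrogen.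

Now pair the ends as the labels pair them. The methylene carbon C2 meets the methyl-bearing C7, and C2-C7 forms. The oxygen O9 meets the hydrogen-bearing C3, and O9-C3 forms. These are the two new bonds of the step. Within the nitrone, C2-N5 drops to a single bond, and within the alkyne, C7-C3 drops to a double bond. N5-O9 is drawn as a single bond on both sides. At the saddle point, C2, C7, C3, O9 and N5 form a ring of five atoms.

The product, `CC[N:5]1[CH2:2][C:7](C)=[CH:3][O:9]1`, holds a new ring of five atoms with a neutral N5 that still bears the ethyl group, a methyl group on C7, and a hydrogen on C3, which now bears O9.

On geometries from B3LYP-D3(BJ)/def2-SVP throughout: electronic energies in the gas phase, with barriers from the separated molecules. 17.6 kcal/mol at M06-2X/def2-TZVP, 16.7 kcal/mol at ωB97M-V/def2-TZVP: this step's barrier moves by -0.9 kcal/mol between the two. Among the 194 steps of its class computed alike the median move is -1.2 kcal/mol; between -1.9 kcal/mol and -0.8 kcal/mol lie eight of ten: this step lies inside that span. In eight of ten or more of these steps the class's median, added to the barrier at M06-2X/def2-TZVP, gave the barrier at ωB97M-V/def2-TZVP to within 0.7 kcal/mol: on a next step of the class computed alike allow for that much. For this step too the sum came within the allowance: 16.4 kcal/mol, 0.3 kcal/mol from its barrier at ωB97M-V/def2-TZVP.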